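Question: what do the structures of this step show at the atoms that react, and which bonds change between them?

On one side stands `C/[N:3]=[N+:8](\C)[N-:5]C(=O)C(F)(F)F`, a chain of three nitrogen atoms: N3 carries a methyl group and a double bond to N8, N8 carries a methyl group and a formal positive charge, and N5 carries a formal negative charge and a trifluoroacetyl group, attached through its carbonyl carbon. On the other side stands `COC[CH:1]=[CH2:6]`, whose double bond links C1 and C6: C1 holds one hydrogen and a methoxymethyl group, with the ether oxygen one carbon away from C1, and C6 is a methylene end with two hydrogens. The product is `COC[C@@H:1]1[N:5](C(=O)C(F)(F)F)[N:8](C)[N:3](C)[CH2:6]1`.

As drawn, from left to right, this step is a 1,3-dipolar cycloaddition of an azimine to an alkene.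

Two bonds form: N3-C6 and N5-C1. N3-N8 drops to a single bond, and C6-C1 drops to a single bond. The three nitrogen atoms and the two carbons of the former double bond make up a five-membered ring in the product. C1 is a stereocentre there, with its hydrogen, the methoxymethyl group, N5 and C6 as its four substituents. The formal charges on N8 and N5 are absent from the product, and N3 holds its methyl group, C6 and N8 by three single bonds.

Barriers are heights above the separated molecules; all barriers rest on electronic energies from B3LYP-D3(BJ)/def2-SVP; a solvent model enters by single points alone, on the geometries optimised in the gas phase. The path computed for this step runs through the exo saddle point. For this step the calculation gives a barrier of 7.8 kcal/mol in a conductor-like polarizable continuum model of acetonitrile and of 7.2 kcal/mol in the SMD (solvation model based on density) continuum model of acetonitrile: the change of model shifts the barrier by -0.6 kcal/mol. Across the 224 steps counted in this class, the shift of the barrier has -0.7 kcal/mol as its median and -1.2 kcal/mol to -0.3 kcal/mol as the span of eight in ten; this step, itself counted, lies within that span. When a further step of the class is taken up, take 0.7 kcal/mol off its barrier in the conductor-like model of acetonitrile to estimate the one in the SMD model of acetonitrile, plus or minus 0.5 kcal/mol, the farthest that the span runs from its median; the margin tells how well the one model's barrier can stand in for the other's, nothing on either model's accuracy; at 0.5 kcal/mol the margin is over half of the median's 0.7 kcal/mol: the rule says which way the barrier shifts rather than how far. Carried out on this step, the rule gives 7.8 kcal/mol less 0.7 kcal/mol, that is 7.1 kcal/mol; in the SMD model of acetonitrile the calculation finds 7.2 kcal/mol; the two lie 0.1 kcal/mol apart, inside the margin; had nothing been taken off, 0.6 kcal/mol would lie between the two. On the same geometries the more reliable ωB97M-V/def2-TZVP puts this step's gas-phase barrier 9.6 kcal/mol higher than B3LYP-D3(BJ)/def2-SVP does.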